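`O=[N+]([O-])c1cccc([S@@:2](=O)[O:4][CH2:5][C:9]#[CH:1])c1`

The bonds to be made and broken are C1-S2, which forms, and C5-O4, which breaks, in the reaction `O=[N+]([O-])c1cccc([S@@:2](=O)[O:4][CH2:5][C:9]#[CH:1])c1>>O=[N+]([O-])c1cccc([S:2](=O)([CH:1]=[C:9]=[CH2:5])=[O:4])c1`. The step drawn here, read from left to right, is a [2,3] rearrangement of a propargyl sulfinate to an allenyl sulfone. In the reactant, the sulfur atom S2 carries three groups as drawn: a doubly bonded oxygen, an aryl ring and the singly bonded O4. The drawing gives S2 a defined configuration, and S2 is a stereocentre. The aryl ring is a benzene ring with a nitro group meta to S2. From O4 the chain runs to the methylene carbon C5 and then to C9, which is joined by a triple bond to the terminal carbon C1, and C1 bears one hydrogen. S2 and C1 stand at the two ends of this chain of five atoms. At the saddle point, the reacting atoms S2, O4, C5, C9 and C1 form a ring of five atoms. New in the product is the bond from C1 to S2, and S2 now bears two doubly bonded oxygens, the aryl ring and C1, with no configuration drawn at sulfur. O4-S2 rises to a double bond and O4 is now a terminal oxygen. C9-C5 rises to a double bond, and C1-C9, drawn triple in the reactant, is drawn double in the product. C9 now stands between two double bonds in an allene unit, which is attached to sulfur through C1.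

Counted from the reactant at its lowest located minimum: electronic energies, gas phase, geometries from B3LYP-D3(BJ)/def2-SVP throughout. From B3LYP-D3(BJ)/def2-SVP to B3LYP-D3(BJ)/def2-TZVP this step's barrier goes from 33.4 kcal/mol to 27.2 kcal/mol: by -6.2 kcal/mol. Over 85 steps of the class, computed alike, that change has a median of -6.2 kcal/mol; its middle eight tenths run from -7.2 kcal/mol to -5.6 kcal/mol: this step lies inside that span. Take the barrier at B3LYP-D3(BJ)/def2-SVP of a next step computed alike and add the median of its class; the barrier at B3LYP-D3(BJ)/def2-TZVP should lie within 1.0 kcal/mol of that: no fewer than eight of ten counted steps lay within the allowance. Before anything is added, this step's two barriers stand 6.2 kcal/mol apart; the median puts the sum at 27.2 kcal/mol, a distance of 0.0 kcal/mol: within the allowance. This step is itself among the 85 steps counted.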